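`O=c1o[cH:6][c:2](C(F)(F)F)[cH:1][cH:3]1.c1coc([C:7]#[CH:5])c1>>O=C1O[C@H:6]2[C:2](C(F)(F)F)=[CH:1][C@@H:3]1[CH:5]=[C:7]2c1ccco1`

`O=c1o[cH:6][c:2](C(F)(F)F)[cH:1][cH:3]1.[CH:5]#[CH:7]>>O=C1O[C@@H:6]2[C:2](C(F)(F)F)=[CH:1][C@H:3]1[CH:5]=[CH:7]2`

The pair shown is made of two reactions of a single class: each time, from left to right as drawn, a Diels-Alder reaction of a 2-pyrone with an alkyne.

The 2-furyl member carries a 2-furyl group on C7 where the hydrogen member carries a hydrogen atom. The left-hand side of each reaction holds two molecules. One is the pyrone, whose ring runs from the carbonyl carbon through the ring oxygen to C6, C2, C1 and C3 and back to the carbonyl carbon, with a trifluoromethyl group on C2. The other is the alkyne, with its triple bond between C5 and C7. The right-hand side holds one bridged bicyclic lactone. In it, C3 and C6 are the bridgehead atoms, linked by three bridges of two atoms each: C1 and C2, C5 and C7, and the carbonyl carbon with the ring oxygen. In both reactions, C3-C5 and C6-C7 form, and these two bonds are absent from the left-hand side. No bond is gone outright. C3-C1 and C2-C6 drop to a single bond, and C1-C2 rises to a double bond. C5-C7, a triple bond on the left-hand side, is a double bond on the right-hand side. The changed group stands directly on C7, an atom of the new C6-C7 bond. On the left-hand side, C7 is one end of the triple bond; on the right-hand side, it is a bridge carbon bonded to C5 and C6.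

A difference of 1.0 kcal/mol or less is too close to call; above that, the lower reaction energy is the more negative or less positive one; the four reaction energies are electronic energies, computed for the gas phase; right-hand side less left-hand side, taken between the separate, relaxed molecules of the two sides: that is either member's reaction energy; the four numbers rest on the structures optimised at B3LYP-D3(BJ)/def2-SVP.

For the reaction energy at B3LYP-D3(BJ)/def2-SVP the calculation returns -41.1 kcal/mol for the 2-furyl member and -39.7 kcal/mol for the hydrogen member; the difference comes to 1.4 kcal/mol, and the lower value belongs to the 2-furyl member.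

Taken at B3LYP-D3(BJ)/def2-TZVP, the reaction energy is -34.0 kcal/mol in the 2-furyl member's case and -33.3 kcal/mol in the hydrogen member's: a difference of 0.7 kcal/mol, too close to call.

The difference, the hydrogen member's reaction energy less the 2-furyl member's, is itself a reaction energy: that of a formal exchange, the hydrogen member's reaction run forwards and the 2-furyl member's run backwards.

Between B3LYP-D3(BJ)/def2-SVP and B3LYP-D3(BJ)/def2-TZVP the shifts in reaction energy are +7.1 kcal/mol for the 2-furyl member, +6.4 kcal/mol for the hydrogen member; the difference reads +1.4 kcal/mol at B3LYP-D3(BJ)/def2-SVP and +0.7 kcal/mol at B3LYP-D3(BJ)/def2-TZVP and so changes by 0.7 kcal/mol.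

Within the class (550 counted pairs from 320 reactions), this change of level shifts a reaction energy by 7.0 kcal/mol and the difference within a pair by 0.6 kcal/mol, median sizes; in eight pairs out of ten the difference changes by at most 1.0 kcal/mol; 430 pairs can be ranked at B3LYP-D3(BJ)/def2-SVP, and at B3LYP-D3(BJ)/def2-TZVP the ranking is unchanged in 391, reversed in none and lost, as too close, in 39; this pair was itself counted for the class.

In the case of one more pair from this class, the difference at B3LYP-D3(BJ)/def2-TZVP can be put equal to the one at B3LYP-D3(BJ)/def2-SVP, a rule that is off by 1.0 kcal/mol or less eight times out of ten; the lower member stays the lower in 391 of 430 pairs that can be ranked; one reaction energy alone shifts by 7.0 kcal/mol in the median, at least double the 0.6 kcal/mol of a difference; what is measured is the change of level, not the error of either level.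

Held against that rule, this pair's difference changes by 0.7 kcal/mol, within the rule's 1.0 kcal/mol; the 2-furyl member lies lower at B3LYP-D3(BJ)/def2-SVP, while at B3LYP-D3(BJ)/def2-TZVP no lower member can be named.

How often such an estimate holds was counted on some computed cases of the class; for further cases it may hold less often.

With the geometries unchanged, a better level, ωB97M-V/def2-TZVP, gives reaction energies of -42.4 kcal/mol for the 2-furyl member and -41.0 kcal/mol for the hydrogen member.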